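`[N-:1]=[N+:4]=[O:6].C[C:2](C1CCCC1)=[CH2:7]`

The ring in which the bonds change has five atoms: N1, N4 and O6 come from `[N-]=[N+]=O`, C2 and C7 from the double bond of `C=C(C)C1CCCC1`, as drawn in `[N-:1]=[N+:4]=[O:6].C[C:2](C1CCCC1)=[CH2:7]>>C[C@:2]1(C2CCCC2)[N:1]=[N:4][O:6][CH2:7]1`. Two bonds form, O6-C7 and N1-C2, and the ring closes. C2 carries a methyl group and the cyclopentyl group, and C7 is a methylene end. The second member, `[CH2:7]=[C:2](C)C(=O)OC(C)(C)C`, has a tert-butoxycarbonyl group at that same position, and everything else stays as it was. The varied group is attached directly to an atom that gains a bond, and it stands one atom away from C7.

What does this exchange do to the barrier? Does the new bond at C2 respond, or the one at C7, or both? What happens to the charges on the ring atoms?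

Unless the sentence names something else, read every energy as electronic energy at ωB97M-V/def2-TZVP on geometries from B3LYP-D3(BJ)/def2-SVP in the gas phase and every barrier as measured from the separated molecules. Between the two members, going from the tert-butoxycarbonyl member to the cyclopentyl member raises the barrier in electronic energy above the separated molecules at ωB97M-V/def2-TZVP//B3LYP-D3(BJ)/def2-SVP in the gas phase by 1.1 kcal/mol, from 28.1 kcal/mol to 29.2 kcal/mol. Beside it, the barrier in electronic energy above the separated molecules at B3LYP-D3(BJ)/def2-SVP in the gas phase for the tert-butoxycarbonyl member, 23.4 kcal/mol, and that for the cyclopentyl member, 23.8 kcal/mol, are about the same.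

Now the transition state of each member. The bond orders are of Wiberg's kind, in the IAO basis and the charges are IAO charges, at B3LYP-D3(BJ)/def2-SVP. The group sits on C2, and the inquiry starts there: how far has N1-C2 come in each member? The share of its change in bond order that N1-C2 has made at the transition state of the tert-butoxycarbonyl member, 42%, and that at the transition state of the cyclopentyl member, 43%, are about the same. The other new bond closes at the opposite end of the former double bond, on C7. How far has O6-C7 come? The share of its change in bond order that O6-C7 has made at the transition state of the cyclopentyl member, 37%, is smaller than that at the transition state of the tert-butoxycarbonyl member, 43%. As for the place of the saddle point on the path, the transition state is central in both members. At the end of the step, the reaction energy in electronic energy between the separate, relaxed molecules of the two sides at ωB97M-V/def2-TZVP//B3LYP-D3(BJ)/def2-SVP in the gas phase for the cyclopentyl member, -13.9 kcal/mol, is lower than that for the tert-butoxycarbonyl member, -8.9 kcal/mol.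

The charges on the atoms of the two new bonds remain. C2 carries the varied group, and at that carbon the charge on C2 at the transition state of the cyclopentyl member, 0.05 e, is more positive than that at the transition state of the tert-butoxycarbonyl member, -0.03 e. At N1, the partner of C2 in the new bond, the two members show -0.18 e on N1 at the transition state of the cyclopentyl member and -0.16 e on N1 at the transition state of the tert-butoxycarbonyl member. The oxygen end of the other new bond has its own contrast: the charge on O6 at the transition state of the cyclopentyl member, -0.29 e, is more negative than that at the transition state of the tert-butoxycarbonyl member, -0.26 e. At the methylene end of that bond, the charge on C7 at the transition state of the cyclopentyl member, -0.22 e, is more negative than that at the transition state of the tert-butoxycarbonyl member, -0.18 e. Does the charge on C7 go along with the barrier in this pair?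

In this pair the lower barrier in electronic energy above the separated molecules at ωB97M-V/def2-TZVP//B3LYP-D3(BJ)/def2-SVP in the gas phase goes with the less negative charge on C7 at the transition state.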